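`FC(F)(F)[C:2]([CH:7]=[CH2:8])=[CH2:9].Fc1cccc(C[CH:5]=[O:6])c1`

Both dienes carry one group on C2, the carbon between C7 and the methylene end C9: a trifluoromethyl group in `FC(F)(F)[C:2]([CH:7]=[CH2:8])=[CH2:9]` and a chloro group in `Cl[C:2]([CH:7]=[CH2:8])=[CH2:9]`. The partner in each case is the aldehyde `Fc1cccc(C[CH:5]=[O:6])c1`, whose carbonyl carbon C5 bears a fluorophenylmethyl arm. The trifluoromethyl member is drawn as `FC(F)(F)[C:2]([CH:7]=[CH2:8])=[CH2:9].Fc1cccc(C[CH:5]=[O:6])c1>>Fc1cccc(C[C@H:5]2[CH2:8][CH:7]=[C:2](C(F)(F)F)[CH2:9][O:6]2)c1`. Two bonds form, C8-C5 and C9-O6. The varied group thus stands on an atom that gains no new sigma bond, next to C9, which does. The product `Fc1cccc(C[C@H:5]2[CH2:8][CH:7]=[C:2](C(F)(F)F)[CH2:9][O:6]2)c1` contains a six-membered ring of O6, C5, C8, C7, C2 and C9. In that ring, C7-C2 rises to a double bond. C8-C7 drops to a single bond, C2-C9 drops to a single bond, and C5-O6 drops to a single bond.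

From the structures one would expect the group on C2 to decide the comparison. The forecaster reasoned that partial positive charge would gather on C2 and C9 as electron density drained toward the carbonyl oxygen, but it was mistaken about C2: attack of C8 on the carbonyl carbon puts such charge on the allyl ends C7 and C9, not on the middle carbon. From that mistaken premise it reasoned that the lone pairs of the chloro group could donate into an empty orbital that it supposed was developing at C2. It reasoned that the trifluoromethyl group would have no lone pair to donate and would destabilize that charge. The forecaster thought that this group would make the diene a poorer electron donor toward the aldehyde too. The forecaster concluded that the chloro member should have the lower barrier, and it estimated the gap between the two.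

Energies are given in electronic energy at ωB97M-V/def2-TZVP//B3LYP-D3(BJ)/def2-SVP in the gas phase and a barrier is counted from the separated molecules, unless something else is named. Each member's transition state is the exo one; the endo paths are not compared here. On the ordering of the two barriers, the blind forecast that the chloro member would have the lower barrier does not hold: the barrier in electronic energy above the separated molecules at ωB97M-V/def2-TZVP//B3LYP-D3(BJ)/def2-SVP in the gas phase for the trifluoromethyl member, 23.1 kcal/mol, is lower than that for the chloro member, 26.4 kcal/mol. The blind forecast of 4.0 kcal/mol for the gap by which the chloro member would lie below the other, both barriers taken in electronic energy above the separated molecules at ωB97M-V/def2-TZVP//B3LYP-D3(BJ)/def2-SVP in the gas phase, came out 7.3 kcal/mol too large. In the calculation, the barrier in electronic energy above the separated molecules at ωB97M-V/def2-TZVP//B3LYP-D3(BJ)/def2-SVP in the gas phase of the trifluoromethyl member lies 3.3 kcal/mol below that of the chloro member.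

The transition states come next. C9-O6 is the bond to ask about at the carbon attached to C2, and C8-C5 is its counterpart at the other diene end. Bond orders are Wiberg bond orders in the IAO basis, at B3LYP-D3(BJ)/def2-SVP. The two members are about the same in the mean share of their change in bond order that the two forming bonds have made, the share of its change in bond order that C8-C5 has made, the share of its change in bond order that C9-O6 has made and the synchronicity, all at the transition state. Placed on the path, the transition state is central in both members. At the end of the step, the reaction energy in electronic energy between the separate, relaxed molecules of the two sides at ωB97M-V/def2-TZVP//B3LYP-D3(BJ)/def2-SVP in the gas phase for the chloro member, -29.0 kcal/mol, is higher than that for the trifluoromethyl member, -30.9 kcal/mol. For a last comparison, the barrier in electronic energy above the separated molecules at B3LYP-D3(BJ)/def2-SVP in the gas phase for the chloro member, 20.2 kcal/mol, is higher than that for the trifluoromethyl member, 17.1 kcal/mol.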